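`CS[C:8](=[S:6])[O:7][CH2:2]/[CH:4]=[CH:1]/CC(C)C`

Six atoms, S6, C8, O7, C2, C4 and C1, make up the ring in which the bonds change at the saddle point of `CS[C:8](=[S:6])[O:7][CH2:2]/[CH:4]=[CH:1]/CC(C)C>>CS[C:8]([S:6][C@H:1](CC(C)C)[CH:4]=[CH2:2])=[O:7]`. The step drawn here, read from left to right, is a [3,3] rearrangement of an O-allylic thiono compound to the S-allylic thiolo compound, drawn as one step. In the reactant, C8 carries the methylthio group, a double bond to S6 and a single bond to O7. O7 is joined to the methylene carbon C2, C2 is joined to C4, and C4 is double-bonded to C1, the carbon that bears the isobutyl chain. Reading across the arrow, S6-C1 forms and O7-C2 breaks. C8-O7 rises to a double bond and S6-C8 drops to a single bond; C2-C4 rises to a double bond and C4-C1 drops to a single bond. At the saddle point the ring is a boat, its six atoms lying roughly as in the boat form of cyclohexane, not as in its chair form.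

The saddle point and the minima on both sides were optimised at B3LYP-D3(BJ)/def2-SVP, and every other level used here is a single point on those geometries. How high is the barrier at the level of the optimisation? What do the other levels give on those geometries, and by how much does each differ from the first?

What follows is electronic energy at B3LYP-D3(BJ)/def2-SVP in the gas phase, with each barrier counted from the reactant at its lowest located minimum, wherever nothing else is named. The step has a barrier that comes to 24.5 kcal/mol above the reactant at its lowest located minimum, in electronic energy at B3LYP-D3(BJ)/def2-SVP in the gas phase. Two levels keep the functional of the optimisation and change the basis set. One of them gives a barrier that comes to 23.4 kcal/mol above the reactant at its lowest located minimum, in electronic energy at B3LYP-D3(BJ)/6-31G(d)//B3LYP-D3(BJ)/def2-SVP in the gas phase. The other gives a barrier that comes to 22.9 kcal/mol above the reactant at its lowest located minimum, in electronic energy at B3LYP-D3(BJ)/def2-TZVP//B3LYP-D3(BJ)/def2-SVP in the gas phase. Two further levels bring in other functionals. The first of these gives a barrier that comes to 31.8 kcal/mol above the reactant at its lowest located minimum, in electronic energy at M06-2X/def2-TZVP//B3LYP-D3(BJ)/def2-SVP in the gas phase. The second gives a barrier that comes to 29.9 kcal/mol above the reactant at its lowest located minimum, in electronic energy at ωB97X-D/def2-TZVP//B3LYP-D3(BJ)/def2-SVP in the gas phase.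

Now the energy of the step as a whole, taken in the same order of levels. The level of the optimisation returns a reaction energy of -11.1 kcal/mol between the reactant and the product, each at its lowest located minimum, in electronic energy at B3LYP-D3(BJ)/def2-SVP in the gas phase. The next level returns a reaction energy of -10.4 kcal/mol between the reactant and the product, each at its lowest located minimum, in electronic energy at B3LYP-D3(BJ)/6-31G(d)//B3LYP-D3(BJ)/def2-SVP in the gas phase. Its companion returns a reaction energy of -12.9 kcal/mol between the reactant and the product, each at its lowest located minimum, in electronic energy at B3LYP-D3(BJ)/def2-TZVP//B3LYP-D3(BJ)/def2-SVP in the gas phase. With the other functionals, the calculation has a reaction energy of -11.1 kcal/mol between the reactant and the product, each at its lowest located minimum, in electronic energy at M06-2X/def2-TZVP//B3LYP-D3(BJ)/def2-SVP in the gas phase. The last level has a reaction energy of -13.0 kcal/mol between the reactant and the product, each at its lowest located minimum, in electronic energy at ωB97X-D/def2-TZVP//B3LYP-D3(BJ)/def2-SVP in the gas phase.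

Each barrier can now be set against the one from the level of the optimisation, starting with the two levels that share its functional. Going from B3LYP-D3(BJ)/def2-SVP to B3LYP-D3(BJ)/6-31G(d)//B3LYP-D3(BJ)/def2-SVP, in electronic energy in the gas phase, lowers the barrier, counted from the reactant at its lowest located minimum, by 1.1 kcal/mol. Likewise, going from B3LYP-D3(BJ)/def2-SVP to B3LYP-D3(BJ)/def2-TZVP//B3LYP-D3(BJ)/def2-SVP, in electronic energy in the gas phase, lowers the barrier, counted from the reactant at its lowest located minimum, by 1.6 kcal/mol. For the two remaining levels, going from B3LYP-D3(BJ)/def2-SVP to M06-2X/def2-TZVP//B3LYP-D3(BJ)/def2-SVP, in electronic energy in the gas phase, raises the barrier, counted from the reactant at its lowest located minimum, by 7.3 kcal/mol. Finally, going from B3LYP-D3(BJ)/def2-SVP to ωB97X-D/def2-TZVP//B3LYP-D3(BJ)/def2-SVP, in electronic energy in the gas phase, raises the barrier, counted from the reactant at its lowest located minimum, by 5.4 kcal/mol.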